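The question is how the step `C[C:9](C)=[O+:8][O-:7].Fc1ccc(CC[SH:6])cc1>>C[C:9](C)([O:8][OH:7])[S:6]CCc1ccc(F)cc1` runs along its path from the reactant end to the product end, and how high its barrier is.

At the reactant end stand two partners. In `C[C:9](C)=[O+:8][O-:7]`, C9 carries two methyl groups and is drawn with a double bond to O8; O8 carries the positive formal charge and is joined to the terminal oxygen O7, which carries the negative formal charge. In `Fc1ccc(CC[SH:6])cc1`, S6 holds H6 and a two-carbon chain, and that chain ends at a benzene ring with a fluorine atom para to it. The step drawn here, read from left to right, is an addition of the S-H bond of a single thiol molecule across a carbonyl oxide, computed in the gas phase.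

The drawn product `C[C:9](C)([O:8][OH:7])[S:6]CCc1ccc(F)cc1` tells which bonds must change. S6 is joined to C9 there and has lost H6, so C9-S6 forms and S6-H6 breaks. The former H6 sits on O7 in the product, so O7-H6 forms. C9-O8 drops to a single bond, O8 stays joined to O7, and both oxygen atoms are drawn without formal charge. C9 then has four single bonds: two to the methyl groups, one to O8 and one to S6. The methyl groups, the two-carbon chain and the benzene ring keep all their bonds in the drawing.

Two conventions apply to the path. The level is B3LYP-D3(BJ)/def2-SVP in the gas phase, the energies are given in electronic energy and a barrier is counted from the complex of the two partners, unless something else is named. Bond orders are Wiberg bond orders in the IAO basis and charges are IAO charges.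

The atoms to watch are S6, with H6 on it, and the two atoms that have to take up new bonds, C9 and O7. 1% of the way along the stretch of the path in which the bonds change, the electronic energy at B3LYP-D3(BJ)/def2-SVP in the gas phase lies 1.6 kcal/mol above the complex of the two partners; C9-S6 measures 2.92 Å (bond order 0.09), O7-H6 measures 1.90 Å (0.09), S6-H6 measures 1.38 Å (0.89).

Where does the transition state lie? The transition state comes at 30% of the stretch of the path in which the bonds change. How far have the forming and breaking bonds come there? Early or late is judged here by the bond orders: on average the three forming and breaking bonds have come 22% of their way at the transition state (early under 40%, late over 60%), which makes it early; the place on the way, in per cent of the stretch, is a second measure. How high is that transition state? The calculation gives a barrier of 2.9 kcal/mol in electronic energy above the complex of the two partners at B3LYP-D3(BJ)/def2-SVP in the gas phase. Beside it stands a barrier of 5.0 kcal/mol in electronic energy above the complex of the two partners at ωB97M-V/def2-TZVP//B3LYP-D3(BJ)/def2-SVP in the gas phase.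

Do O7-H6 and S6-H6 change together or one after the other? Along the path O7-H6 and S6-H6 change together. Which of the two is further along at the transition state? At the transition state, O7-H6 and S6-H6 are about equally far along. The path has a single stage. At what place in the stretch does each of the three bonds reach the middle of its change? C9-S6 has made half of its change by 42% of the stretch of the path in which the bonds change, O7-H6 has made half of its change by 39% of that stretch, and S6-H6 has made half of its change by 40% of that stretch.

The same three bonds, C9-S6, O7-H6 and S6-H6, are the ones to read on the product side of the transition state. 74% of the way along the stretch of the path in which the bonds change, the electronic energy at B3LYP-D3(BJ)/def2-SVP in the gas phase lies 18.2 kcal/mol below the complex of the two partners; C9-S6 measures 2.21 Å (bond order 0.77), O7-H6 measures 1.00 Å (0.74), S6-H6 measures 2.07 Å (0.15).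

The point at 74% of that stretch is not the path's end: its energy stands 12.4 kcal/mol above the minimum at the product end of the path. The step has a reaction energy of -30.6 kcal/mol in electronic energy between the minima at the two ends of the path at B3LYP-D3(BJ)/def2-SVP in the gas phase.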